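How do these two molecules become the ring, and what does the path between them look like?

Let us start from the drawing: `C/[N:2]=[N+:5](\C)[N-:6]C(=O)C(F)(F)F.C[C:9](C)=[CH2:1]>>C[N:2]1[N:5](C)[N:6](C(=O)C(F)(F)F)[CH2:1][C:9]1(C)C`. The first molecule holds a chain of three nitrogens. N2 carries a methyl group and is drawn with a double bond to N5. N5 carries a methyl group of its own and is drawn with a plus sign. N6 is drawn with a minus sign, and next to it sits a carbonyl carbon that bears a trifluoromethyl group. In the second molecule, C9 carries two methyl groups, C1 is a methylene end, and these two carbons share the double bond.

Now compare the two sides. The product is a five-membered ring, made of three nitrogens and two carbons. Two bonds form: N2-C9 and N6-C1. N2-N5 drops to a single bond, and so does C9-C1. In the ring, the two methyl groups of C9 stand next to the methyl group of N2, and the carbonyl group stays on N6, next to C1.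

As drawn, from left to right, this step is a 1,3-dipolar cycloaddition of an azimine to an alkene.

The drawing leaves the path itself open, so let us walk along it from the reactant end. Bond orders are Wiberg bond orders in the IAO basis and charges are IAO charges. Barriers are counted from the complex of the two partners; unless something else is named they are given in electronic energy, in the gas phase, at B3LYP-D3(BJ)/def2-SVP.

The atoms to watch are N2 with C9 and N6 with C1. At 1% of the stretch of the path in which the bonds change the electronic energy at B3LYP-D3(BJ)/def2-SVP in the gas phase is 6.5 kcal/mol above the complex of the two partners, with N2-C9 at 2.80 Å (bond order 0.05), N6-C1 at 2.63 Å (0.05).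

Where does the transition state lie? The transition state comes at 55% of the stretch of the path in which the bonds change.

How high is it? The climb comes out as a 15.9 kcal/mol barrier in electronic energy above the complex of the two partners at B3LYP-D3(BJ)/def2-SVP in the gas phase. Beside it stands a 22.1 kcal/mol barrier in electronic energy above the complex of the two partners at ωB97M-V/def2-TZVP//B3LYP-D3(BJ)/def2-SVP in the gas phase.

How far have the bond changes come there? Judged by how far the bond changes have come, the transition state is early.

Which of N2-C9 and N6-C1 has come further at that point? At the transition state, N2-C9 and N6-C1 are about equally far along.

And do the two bonds change together or one after the other? Along the path N2-C9 and N6-C1 change together. Along the path the bonds change in one stage.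

Stay with N2-C9 and N6-C1 further on. At 99% of the stretch of the path in which the bonds change the electronic energy at B3LYP-D3(BJ)/def2-SVP in the gas phase is 16.4 kcal/mol below the complex of the two partners, with N2-C9 at 1.60 Å (bond order 0.90), N6-C1 at 1.57 Å (0.91).

The point at 99% of that stretch is not the path's end: its energy stands 9.7 kcal/mol above the minimum at the product end of the path. The step has a reaction energy in electronic energy between the minima at the two ends of the path at B3LYP-D3(BJ)/def2-SVP in the gas phase that comes to -26.1 kcal/mol.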